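`C[C:4]1(C)[CH:6]=[CH:9][CH:8]=[C:7](C=O)[S:5]1>>C[C:4](C)=[CH:6]/[CH:9]=[CH:8]\[C:7](C=O)=[S:5]`

`CCO[C:7]1=[CH:8][CH:9]=[CH:6][C:4](C)(C)[S:5]1>>CCO[C:7](/[CH:8]=[CH:9]\[CH:6]=[C:4](C)C)=[S:5]`

Each of the two reactions drawn here, read from left to right, is a six-electron ring opening of a 2H-thiopyran, in which the bond from sulfur to the saturated ring carbon breaks, to an open-chain thiocarbonyl compound with a cis middle double bond.

The single change between the two structures is the group on C7: a formyl group in the formyl member, an ethoxy group in the ethoxy member. The formyl group is attached through its carbon atom, the ethoxy group through its oxygen atom. Each reactant is a six-membered ring of one sulfur atom and five carbon atoms. Round that ring, S5 is bonded to C4, which carries two methyl groups; C4 is bonded to C6, a double bond joins C6 and C9, C9 is bonded to C8, another double bond joins C8 and C7, and C7 is bonded back to S5. The bond changes are the same in both members. S5-C4 breaks. S5-C7, C4-C6 and C9-C8 each rise to a double bond, while C6-C9 and C8-C7 each drop to a single bond. The varied group therefore sits on an atom that keeps all its neighbours but changes its bond orders to two of them, and C7 stands next to S5, the sulfur end of the breaking bond. Each product is an open chain from C4, with its two methyl groups, through C6, C9 and C8 to C7, which bears S5 as thiocarbonyl sulfur. In the formyl member C7 also bears the formyl group; in the ethoxy member the product is a thionoester.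

Either member's barrier starts from the reactant at its lowest located minimum; the energies at both levels rest on the geometries optimised at B3LYP-D3(BJ)/def2-SVP; two barriers that lie 1.0 kcal/mol or less apart count as too close to call; the numbers compared are electronic energies in the gas phase.

The barriers at M06-2X/def2-TZVP are 30.3 kcal/mol for the formyl member and 24.4 kcal/mol for the ethoxy member: the two lie 5.9 kcal/mol apart, and the ethoxy member has the lower barrier.

At ωB97M-V/def2-TZVP, the formyl member has a barrier of 31.6 kcal/mol and the ethoxy member one of 25.4 kcal/mol, a gap of 6.2 kcal/mol with the ethoxy member as the lower.

The formyl member's barrier moves by +1.3 kcal/mol from M06-2X/def2-TZVP to ωB97M-V/def2-TZVP, the ethoxy member's by +1.0 kcal/mol; the gap, the ethoxy member's barrier less the formyl member's, goes from -5.9 kcal/mol to -6.2 kcal/mol: a move of 0.3 kcal/mol.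

With 263 pairs of 242 reactions of this class counted, the median size of a barrier's move is 1.2 kcal/mol, that of a gap's move 0.2 kcal/mol; 0.4 kcal/mol or less is the move of eight gaps in ten; 154 of the pairs have a gap that is called at M06-2X/def2-TZVP: at ωB97M-V/def2-TZVP the order is kept in 148 of these, turned round in none and too close to call in 6; this pair is one of those counted.

As for a further pair of this class, the gap at ωB97M-V/def2-TZVP is usually found within 0.4 kcal/mol of the gap at M06-2X/def2-TZVP; a single barrier is another matter: its median move, 1.2 kcal/mol, is at least twice the gap's, 0.2 kcal/mol; these numbers leave aside how near either level comes to the truth.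

For this pair the gap's move is 0.3 kcal/mol: within the 0.4 kcal/mol that covers eight cases of ten; the pair's order holds: the ethoxy member has the lower barrier at M06-2X/def2-TZVP and at ωB97M-V/def2-TZVP.

How often such an estimate holds was counted on some computed cases of the class; for further cases it may hold less often.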